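What could the forecaster see? The structures, the bonds that change, the level and the medium. What could it not see? A single number of the calculation. I start where it started. The step as drawn is `N#Cc1ccc([C:3]2=[C:5](Cl)[CH2:7][O:9][C:1](=O)[CH2:2]2)cc1>>N#Cc1ccc([C:3]([C:5](Cl)=[CH2:7])=[CH2:2])cc1.O=[C:1]=[O:9]`. The step drawn here, read from left to right, is a retro-hetero-Diels-Alder loss of carbon dioxide from a 3,6-dihydro-2-pyranone to a diene.

I read the reactant, `N#Cc1ccc([C:3]2=[C:5](Cl)[CH2:7][O:9][C:1](=O)[CH2:2]2)cc1`, atom by atom. It holds a six-membered ring. Going round it I meet C3, C5, C7, O9, C1 and C2. C3 carries the aryl ring with its para cyano group. C5 carries the chlorine. C3-C5 is the ring double bond. C7 is a methylene carbon between C5 and O9. C2 is a methylene carbon between C1 and C3. C1 is the carbonyl carbon, and O9 sits between it and C7. That settles the connectivity, and I commit to it.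

Now the changes. Two bonds break: C2-C1 and C7-O9. C3-C5 drops to a single bond. C2-C3 rises to a double bond, and so does C5-C7. O9-C1 rises to a double bond as well, and C1 leaves as carbon dioxide, `O=C=O`. What remains is the diene, `[CH2:7]=[C:5](Cl)[C:3](=[CH2:2])c1ccc(C#N)cc1`. The chlorine stays on C5 and the aryl ring stays on C3.

Next, the forecaster's thinking. The forecaster reasoned that carbon dioxide is a very poor partner in a six-electron pericyclic array. It expected a reluctant step, with a barrier to match. The forecaster thought the two products modest electronically. It concluded that the saddle point should sit roughly midway along the path, as a central transition state. The forecaster pictured both breaking bonds stretched beyond bonding distance. The forecaster judged C7-O9 the weaker of the two, and allylic. It expected a definite distance for each bond at the saddle point, with C2-C1 somewhat longer than C7-O9.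

That is the whole forecast. I go to the calculation, one bond at a time. The carbon-carbon bond comes out with C2-C1 at 1.52 Å at the reactant end of the path and C2-C1 at 1.77 Å at the transition state. The forecast of 2.25 Å for C2-C1 was 0.48 Å too long. For the carbon-oxygen bond the optimised structures have C7-O9 at 1.42 Å at the reactant end of the path and C7-O9 at 2.18 Å at the transition state. The forecast of 2.05 Å for C7-O9 was 0.13 Å too short, which counts as a hit.

Then the bonding. The bond orders are of Wiberg's kind, in the IAO basis and the charges are IAO charges, at B3LYP-D3(BJ)/def2-SVP. The two breaking bonds show a C2-C1 bond order of 0.61 at the transition state and a C7-O9 bond order of 0.29. In the diene part I read a C2-C3 bond order of 1.26 and a C5-C7 bond order of 1.49. The carbon dioxide part shows an O9-C1 bond order of 1.51, and the former ring double bond shows a C3-C5 bond order of 1.33. The ring oxygen carries a charge of -0.32 e on O9 at the reactant end of the path and a charge of -0.42 e on O9 at the transition state. The methylene carbon on the other side of that bond carries a charge of -0.05 e on C7 at the reactant end of the path and a charge of -0.11 e on C7 at the transition state.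

Where on the path does the saddle point stand? C2-C1 has covered 36% of the way to its product bond order. C7-O9 has covered 69% of the way to its product bond order. On average the two breaking bonds stand at 53% of their change in bond order. The blind forecast that the transition state would be central holds: the saddle point is central. The path has a single stage.

One question remains: how high is the climb? The level is ωB97M-V/def2-TZVP//B3LYP-D3(BJ)/def2-SVP in the gas phase and the energies are given in electronic energy, unless something else is named; a barrier is counted from the reactant at its lowest located minimum. For the step as a whole the calculation has a reaction energy in electronic energy between the separate, relaxed molecules of the two sides at ωB97M-V/def2-TZVP//B3LYP-D3(BJ)/def2-SVP in the gas phase that comes to 0.9 kcal/mol. The climb to the saddle point is a barrier in electronic energy above the reactant at its lowest located minimum at ωB97M-V/def2-TZVP//B3LYP-D3(BJ)/def2-SVP in the gas phase that comes to 48.7 kcal/mol. The blind forecast of 38.0 kcal/mol for the barrier in electronic energy above the reactant at its lowest located minimum at ωB97M-V/def2-TZVP//B3LYP-D3(BJ)/def2-SVP in the gas phase was 10.7 kcal/mol too low.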